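`C[C@@H:7]1[CH2:8][C:9](CC#N)=[N:5]1>>C/[CH:7]=[N:5]/[C:9](CC#N)=[CH2:8]`

`CCC(=O)[C:9]1=[N:5][C@@H:7](C)[CH2:8]1>>CCC(=O)[C:9](/[N:5]=[CH:7]/C)=[CH2:8]`

The two reactions shown share their class: either one, taken from left to right as drawn, is a four-electron ring opening of a 1-azetine.

What both reactions share, the cyanomethyl member and the propanoyl member alike: each left-hand side is a four-membered ring holding one nitrogen, and each right-hand side is an open chain. The ring atoms are N5, C7, C8 and C9, with a double bond C9-N5 and a methyl group on C7. C8-C7 breaks. C9-N5 drops to a single bond. C8-C9 rises to a double bond, and so does N5-C7, which gives the chain C8, C9, N5, C7. The one changed group stands on C9, an atom whose bonds change, on both sides of each reaction. In the cyanomethyl member it is bonded through a methylene carbon, which stands between C9 and the cyano group; in the propanoyl member its carbonyl carbon is bonded to C9 directly.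

Structures are not part of the comparison: reactants and products are the gas-phase ones in both media; the level B3LYP-D3(BJ)/def2-SVP and electronic energy are common to the four reaction energies; which member has the lower, that is the more negative, reaction energy is said only for differences above 1.0 kcal/mol; right-hand side less left-hand side, taken between the reactant and the product, each at its lowest located minimum: that is either member's reaction energy.

The reaction energies in the gas phase are -7.5 kcal/mol (the cyanomethyl member) and -8.5 kcal/mol (the propanoyl member), 1.0 kcal/mol from each other: no lower member is named.

In a conductor-like polarizable continuum model of acetonitrile the cyanomethyl member shows a reaction energy of -6.6 kcal/mol, the propanoyl member one of -8.5 kcal/mol; the two differ by 1.9 kcal/mol, with the propanoyl member the lower.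

The difference, the propanoyl member's reaction energy less the cyanomethyl member's, is itself a reaction energy: that of a formal exchange, the propanoyl member's reaction run forwards and the cyanomethyl member's run backwards.

On going from the gas phase to the conductor-like model of acetonitrile the reaction energy of the cyanomethyl member shifts by +0.9 kcal/mol, the one of the propanoyl member by 0.0 kcal/mol: the difference goes from -1.0 kcal/mol to -1.9 kcal/mol, a change of 0.9 kcal/mol.

For this class the count runs over 313 pairs, which draw on 264 reactions: signs aside, the median is 0.9 kcal/mol for a reaction energy's shift and 0.4 kcal/mol for a difference's change, and 0.8 kcal/mol bounds the change in eight pairs out of ten; of 232 pairs with a lower member in the gas phase, that member is still the lower in the conductor-like model of acetonitrile in 218, the other one in none, and the call is too close in 14; this pair is one of the pairs counted for the class.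

Given a further pair from this class, take the difference as it stands in the gas phase and use that value in the conductor-like model of acetonitrile: eight pairs out of ten stay within 0.8 kcal/mol; the lower member stays the lower in 218 of 232 pairs that can be ranked; one reaction energy alone shifts by 0.9 kcal/mol in the median, at least double the 0.4 kcal/mol of a difference; the accuracy of the continuum model is not what these counts test.

The rule, applied to this pair, misses by 0.9 kcal/mol, outside the 0.8 kcal/mol allowed; and a ranking is possible in the conductor-like model of acetonitrile (the propanoyl member lower) but not in the gas phase.

How often such an estimate holds was counted on some computed cases of the class; for further cases it may hold less often.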